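How does `[CH2:5]=[S+:1][O-:3]` add to `[CH2:7]=[CH:9]C(=O)OC`, and what does the path across the barrier look like?

Start with the ring of atoms in which the bonds change, and keep your eye on it all the way through. The reacting atoms form a ring of five: C5, S1 and O3 come from `[CH2:5]=[S+:1][O-:3]`, while C7 and C9 come from `COC(=O)[CH:9]=[CH2:7]`. Take the sulfur partner. C5 is a methylene end joined to S1 by a double bond, S1 carries the positive formal charge, and O3, bonded to S1, carries the negative one. Now take the other partner. C7 is the methylene end of its carbon-carbon double bond, and C9 is the carbon that bears the ester group.

Next, write down the product, `COC(=O)[C@@H:9]1[CH2:7][O:3][S:1][CH2:5]1`, and compare it atom by atom with the two partners. Two bonds form: the new bond C5-C9 and the new bond O3-C7. C5-S1 drops to a single bond, and C9-C7 drops to a single bond. The ring as drawn holds five atoms, namely three carbons, one sulfur and one oxygen, and the ester group stays on C9. The product carries no formal charges. None of the bonds inside the ester group changes in this step, so you can leave that group aside while you follow the ring.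

That leaves two questions open. Where on the path does the transition state lie? And do the two new bonds change together or one after the other? Keep in mind the shape of the transition state in the calculation, which is endo, with the ester carbonyl group s-trans to the C9-C7 double bond.

We need two conventions before walking along the path. Energies are given in electronic energy at B3LYP-D3(BJ)/def2-SVP in the gas phase, unless something else is named, and a barrier is counted from the complex of the two partners. For the bonds, the bond orders are of Wiberg's kind, in the IAO basis.

Now go to the reactant end of the path and look at the two gaps in the ring that are to become bonds. Near that end, at 3% of the stretch of the path in which the bonds change the electronic energy at B3LYP-D3(BJ)/def2-SVP in the gas phase is 4.3 kcal/mol above the complex of the two partners, with C5-C9 at 2.78 Å (bond order 0.05), O3-C7 at 2.47 Å (0.08).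

Then move along to the crest of the energy profile and look at those same two contacts again, with the energy beside them. At the crest, at 45% of that stretch the energy is 13.9 kcal/mol, with C5-C9 at 2.29 Å (bond order 0.34), O3-C7 at 2.05 Å (0.39). That gives us the answer to our question on position: the transition state comes at 45% of the stretch of the path in which the bonds change. The crest of this path presents a barrier in electronic energy above the complex of the two partners at B3LYP-D3(BJ)/def2-SVP in the gas phase that comes to 13.9 kcal/mol. Right beside it belongs a barrier in electronic energy above the complex of the two partners at ωB97M-V/def2-TZVP//B3LYP-D3(BJ)/def2-SVP in the gas phase that comes to 22.2 kcal/mol. Judged by how far the bond changes have come, the transition state is early.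

Now for the second question, on the two new bonds. For each of them, ask where on the path its change reaches the midpoint. C5-C9 reaches half of its change at 56% of the stretch of the path in which the bonds change, and O3-C7 reaches half of its change at 53% of that stretch. Along the path the bonds change in one stage.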